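`CC(=O)O[C:1]1=[CH:3][CH:9]=[CH:2][C@H:5]1[SiH3:8]`

A: Begin with the ring as drawn. The ring has five carbons. The silyl group sits on C5, the one saturated ring carbon, and C5 also carries a hydrogen. Its neighbour C1 carries the ester group through oxygen. Its other neighbour C2 carries only a hydrogen. Drawn double bonds join C1 to C3 and C9 to C2. Here is the step: `CC(=O)O[C:1]1=[CH:3][CH:9]=[CH:2][C@H:5]1[SiH3:8]>>CC(=O)O[C:1]1=[CH:5][C@H:2]([SiH3:8])[CH:9]=[CH:3]1`

B: What has happened on the right-hand side?

A: The silyl group now sits on C2, which has become the saturated ring carbon. The ester group has stayed on C1. So the silyl group has moved by one ring position, from C5 to its neighbour C2.

B: Then name the bonds that change.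

A: Si8-C2 forms and Si8-C5 breaks. As drawn, C5-C1 rises to a double bond and C9-C3 rises to a double bond. C2-C9 drops to a single bond, and C3-C1 drops to a single bond.

As drawn, from left to right, this step is a [1,5]-sigmatropic shift of a silyl group around a cyclopentadiene ring.

B: What would one expect from these structures alone?

A: The forecaster pictured silicon bridging the edge between C5 and C2 at the saddle point. It reasoned that a large, soft silicon atom would be partly bonded to both carbons at once. It also reasoned that a delocalized ring would stabilize that bridged arrangement.

B: And the sequence of the two bonds to silicon?

A: The forecaster reasoned that the new bond would form as far as the old bond breaks. It expected neither bond to lead clearly.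

B: Where on the path would the saddle point sit?

A: The forecaster judged that the geometry would be roughly midway between the two ends. It concluded that the transition state would be central.

B: Would anything interrupt the path?

A: The forecaster expected one concerted stage with no intermediate and no hidden shoulder.

B: And the height of the barrier?

A: The forecaster reasoned from a weak, polarizable migrating bond, good bridging by silicon and a delocalized ring. From these it guessed a figure for the barrier.

B: Then let us walk along the path in the calculation. What are the terms?

A: The level is B3LYP-D3(BJ)/def2-SVP in the gas phase and the energies are given in electronic energy, unless something else is named; a barrier is counted from the minimum at the reactant end of the path. Bond orders are Wiberg bond orders in the IAO basis.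

B: Where do the atoms stand near the start of the stretch in which the bonds change?

A: Look at the two bonds to silicon. 2% into the stretch of the path in which the bonds change, the electronic energy at B3LYP-D3(BJ)/def2-SVP in the gas phase stands at 3.3 kcal/mol above the minimum at the reactant end of the path; Si8-C2 is 2.57 Å long (bond order 0.07), Si8-C5 is 1.96 Å long (0.77).

B: Next the top of the climb. Where does it lie?

A: The transition state comes at 44% of the stretch of the path in which the bonds change. The silicon there is worth a look: 44% into the stretch of the path in which the bonds change, the electronic energy at B3LYP-D3(BJ)/def2-SVP in the gas phase stands at 14.0 kcal/mol above the minimum at the reactant end of the path; Si8-C2 is 2.16 Å long (bond order 0.42), Si8-C5 is 2.16 Å long (0.42). The blind forecast that the transition state would be central holds: judged by how far the bond changes have come, the transition state is central.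

B: How high is that saddle point?

A: The climb comes out as a barrier of 14.0 kcal/mol in electronic energy above the minimum at the reactant end of the path at B3LYP-D3(BJ)/def2-SVP in the gas phase. Beside it stands a barrier of 12.7 kcal/mol in electronic energy above the minimum at the reactant end of the path at ωB97M-V/def2-TZVP//B3LYP-D3(BJ)/def2-SVP in the gas phase. The blind forecast of 13.0 kcal/mol for the barrier in electronic energy above the minimum at the reactant end of the path at B3LYP-D3(BJ)/def2-SVP in the gas phase was 1.0 kcal/mol too low, which counts as a hit.

B: Do the two bonds to silicon change together?

A: At the saddle point, Si8-C5 and Si8-C2 are about equally far along at the transition state. Over the stretch as a whole, Si8-C2 is half changed at 44% of the stretch of the path in which the bonds change, and Si8-C5 is half changed at 43% of that stretch. The blind forecast that the two bonds would change together along the path is left without a verdict here.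

B: How many stages does the path have?

A: The forecast that the path would run in one stage holds: the path runs in one stage.

B: What do the two bonds to silicon look like at the far side of the stretch?

A: Take the silicon once more. 97% into the stretch of the path in which the bonds change, the electronic energy at B3LYP-D3(BJ)/def2-SVP in the gas phase stands at 3.0 kcal/mol above the minimum at the reactant end of the path; Si8-C2 is 1.95 Å long (bond order 0.77), Si8-C5 is 2.61 Å long (0.06). The point at 97% of that stretch is not the path's end: its energy stands 4.3 kcal/mol above the minimum at the product end of the path. The step has a reaction energy of -1.3 kcal/mol in electronic energy between the minima at the two ends of the path at B3LYP-D3(BJ)/def2-SVP in the gas phase.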